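Note to self on this step. The forecaster could see the two structures, the bonds that change, the level, the medium and what was asked. It could see no number of the calculation. Its whole argument had to start from the drawing, so I start there too: `CC(C)[C@H:7]([CH:1]=[CH2:6])[S:3][C:9]#[N:2]>>CC(C)/[CH:7]=[CH:1]/[CH2:6][N:2]=[C:9]=[S:3]`.

The step drawn here, read from left to right, is a [3,3]-sigmatropic rearrangement of an allylic cyanate or thiocyanate to an isocyanate or isothiocyanate.

Reading the left side: C7 carries the isopropyl group, the sulfur S3 and the alkene carbon C1, and C1 is double-bonded to the terminal carbon C6. S3 is bound to C9, and C9 is triple-bonded to N2. Reading the right side: N2 now sits on C6, and S3 sits only on C9. So N2-C6 forms and S3-C7 breaks. C1-C6 drops to a single bond, C7-C1 rises to a double bond, C9-S3 rises to a double bond, and N2-C9 goes from triple to double. Counting round from N2 through C9, S3, C7 and C1 to C6 gives a ring of six atoms at the transition state.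

Now the forecaster's line of thought. The forecaster reasoned that the isopropyl group on C7 would weaken the breaking bond. It reasoned that C7 would then carry partial positive charge more easily, which should lower the barrier. The forecaster argued that the product should lie below the reactant, since a weak carbon-sulfur single bond would be traded for a stronger carbon-nitrogen one. From a shift that should release energy it expected a central transition state. The forecaster inferred a single figure for the barrier from these arguments. The forecaster pictured S3-C7 as stretched, largely dissociated and still interacting at the top of the climb. The forecaster pictured N2-C6 as a partially formed bond that would still be long.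

Time to turn to the calculation. The setting, unless another is named: electronic energy, ωB97M-V/def2-TZVP//B3LYP-D3(BJ)/def2-SVP, the gas phase, with a barrier measured from the minimum at the reactant end of the path. Between the two ends of the step, the path runs in one stage.

How high is the climb? Level after level on the same structures (the saddle point and the minima on both sides, from B3LYP-D3(BJ)/def2-SVP), the barrier in electronic energy above the minimum at the reactant end of the path in the gas phase reads 16.3 kcal/mol at B3LYP-D3(BJ)/def2-SVP, 15.8 kcal/mol at B3LYP/6-31G(d), 24.0 kcal/mol at M06-2X/def2-TZVP, 23.5 kcal/mol at ωB97X-D/def2-SVP and 24.8 kcal/mol at ωB97M-V/def2-TZVP. The blind forecast of 26.0 kcal/mol for the barrier in electronic energy above the minimum at the reactant end of the path at ωB97M-V/def2-TZVP//B3LYP-D3(BJ)/def2-SVP in the gas phase lies 1.2 kcal/mol over the calculated value and counts as a hit. The far end of the step comes in with a reaction energy of -4.6 kcal/mol at ωB97M-V/def2-TZVP//B3LYP-D3(BJ)/def2-SVP in the gas phase, in electronic energy, between the minima at the two ends of the path.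

Next, the geometry, beginning with the new bond. The product has N2-C6 measuring 1.43 Å at the product end of the path. The forming bond comes out with N2-C6 measuring 2.17 Å at the transition state. The forecast of 2.12 Å for N2-C6 is 0.05 Å shorter than the calculated value and counts as a hit.

The bond to the departing sulfur is the other one to check. The reactant has S3-C7 measuring 1.89 Å at the reactant end of the path. The stretched bond comes out with S3-C7 measuring 2.66 Å at the transition state. The forecast of 2.50 Å for S3-C7 is 0.16 Å shorter than the calculated value.

For the electronic side of the same structures, a word on conventions: charges are IAO charges and bond orders are Wiberg bond orders in the IAO basis, at B3LYP-D3(BJ)/def2-SVP. On the sulfur, the pair to compare is 0.20 e on S3 at the reactant end of the path and -0.04 e on S3 at the transition state. The nitrogen pairs -0.23 e on N2 at the reactant end of the path with -0.30 e on N2 at the transition state.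

Around the ring, the sulfur-carbon-nitrogen arm has a bond order of 1.50 for C9-S3 and a bond order of 2.41 for N2-C9. The three-carbon arm has a bond order of 1.48 for C7-C1 and a bond order of 1.47 for C1-C6. The two reacting bonds stand at a bond order of 0.28 for N2-C6 and a bond order of 0.29 for S3-C7.

How far along is each of them? N2-C6 has covered 29% of the way to its product bond order, and S3-C7 has covered 68% of the way to its product bond order. Along the path N2-C6 lags behind S3-C7. On average the two forming and breaking bonds stand at 48% of their change in bond order at the transition state. The blind forecast that the transition state would be central holds: the saddle point is central.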